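How high is the barrier of the step `Cc1c2c(ccc1)c(c[c:6]([Cl:1])n2)Oc1ccc2c(cc(oc2c1)=O)C.C[S-:4]>>[S:4]([c:6]1cc(Oc2cc3c(c(cc(=O)o3)C)cc2)c2cccc(C)c2n1)C.[Cl-:1]`, and how long are the two changing bonds at its transition state?

The forecaster reasoned that the ring nitrogen would be the main activator, because it would take up the negative charge that builds as sulfur adds. The drawing shows an attack of an anionic nucleophile at a halogen-bearing aromatic carbon. In the substrate, C6 bears Cl1 and is bonded directly to the ring nitrogen, and the methanethiolate carries its negative formal charge on S4. Two bonds change in this step: C6-S4 forms and C6-Cl1 breaks.

The forecaster thought that C6 would be polarised by both the nitrogen and the halogen. The aryloxy group should donate some electron density and deactivate slightly, and the forecaster argued that its coumarin unit would withdraw inductively and offset this. The forecaster judged that the net effect of that group should be small, and that the remote methyl group should hardly matter.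

The forecaster pictured the methanethiolate bound to ring hydrogens by charge-dipole attraction before any attack. The barrier should come from the loss of that binding and from the disturbance of the aromatic character of the nitrogen ring. The forecaster assumed a good leaving group and a nucleophile of only moderate affinity for carbon. C6-Cl1 should be stretched at the saddle point, and C6-S4 should stay longer than its product value.

Both geometries and energies rest on OrbMol v2, which is a neural network potential. Values are gas-phase free energy (298 K, 1 atm, Grimme's treatment of low modes), measured from the two partners' complex. The computation shows a 2.0 kcal/mol barrier. The blind forecast of 13.0 kcal/mol for the barrier turned out 11.0 kcal/mol too high. The step as drawn comes with a reaction energy that comes to -41.0 kcal/mol from one end of the path to the other, the products lying together as one complex. One arrangement and conformer of the partners was followed, and a lower one may exist.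

Now the geometry. GFN2-xTB provided both the charges and the Wiberg bond orders. The forming bond comes out with C6-S4 with a bond order of 0.23 at the transition state. The optimised structures give a C6-S4 separation of 1.77 Å at the path's product end and C6-S4 measuring 2.60 Å at the saddle. The guess of 2.25 Å for C6-S4 turned out 0.35 Å too short.

The breaking bond carries C6-Cl1 with a bond order of 0.93. For this bond to chlorine, the geometries have C6-Cl1 measuring 1.74 Å at the path's start and C6-Cl1 measuring 1.77 Å at the saddle. The guess of 2.08 Å for C6-Cl1 came out 0.31 Å too long. The potential was built to copy ωB97M-V in def2-TZVPD. The energy of the saddle point was lowered by three tenths of a kcal/mol, to match DFT on like steps.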